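Two bonds have to be made in `C/[N+:5]([O-:2])=[CH:3]/c1ccc(F)cc1.C1CC1[C:1]#[CH:9]>>C[N:5]1[O:2][CH:9]=[C:1](C2CC2)[C@H:3]1c1ccc(F)cc1`: C3-C1 and O2-C9. C3 is the carbon of the carbon-nitrogen double bond and carries the para-fluorophenyl ring. O2 is the negatively charged oxygen on N5, and N5 holds the positive charge and a methyl group. On the other partner, C1 carries the cyclopropyl group and C9 carries the terminal hydrogen. Each reactant supplies its own pair of atoms: C3 and O2 from the nitrone, C1 and C9 from the alkyne. Read off the drawing, C3-N5 drops to a single bond and C1-C9 goes from a triple bond to a double bond. The new links join C3 to the alkyne carbon with the cyclopropyl group and O2 to the alkyne carbon with the hydrogen. The product holds a new five-membered ring. In that ring, N5 stays bonded to both O2 and C3, the cyclopropyl group stays on C1, and C3 becomes a stereocentre. C9 keeps its hydrogen, and the fluorine stays on the aryl ring.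

The step drawn here, read from left to right, is a 1,3-dipolar cycloaddition of a nitrone to an alkyne.

For planning a route, I want two things from the calculation: the height of the barrier and the place of the transition state on the path. I also want to see how the atoms that pair up stand along the way. The setting, unless another is named: electronic energy, B3LYP-D3(BJ)/def2-SVP, the gas phase, with a barrier measured from the complex of the two partners. Words on bonds need a convention as well. Charges are IAO charges and bond orders are Wiberg bond orders in the IAO basis.

Look at C3 and C1, and at O2 and C9. 3% into the stretch of the path in which the bonds change, the electronic energy at B3LYP-D3(BJ)/def2-SVP in the gas phase stands at 10.7 kcal/mol above the complex of the two partners; C3-C1 is 2.65 Å long (bond order 0.05), O2-C9 is 2.42 Å long (0.07).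

How high is the barrier? The calculation gives a barrier that comes to 20.6 kcal/mol above the complex of the two partners, in electronic energy at B3LYP-D3(BJ)/def2-SVP in the gas phase, alongside a barrier that comes to 22.9 kcal/mol above the complex of the two partners, in electronic energy at ωB97M-V/def2-TZVP//B3LYP-D3(BJ)/def2-SVP in the gas phase. The path runs in one stage.

Where on the path does the transition state lie? The transition state lies at 41% of the stretch of the path in which the bonds change.

And how far have the two forming bonds come at that point? Early or late is judged here by the bond orders: on average the two forming bonds have come 33% of their way at the transition state (early under 40%, late over 60%), which makes it early; the place on the way, in per cent of the stretch, is a second measure.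

Look again at C3-C1 and O2-C9. 41% into the stretch of the path in which the bonds change, the electronic energy at B3LYP-D3(BJ)/def2-SVP in the gas phase stands at 20.6 kcal/mol above the complex of the two partners; C3-C1 is 2.22 Å long (bond order 0.32), O2-C9 is 2.02 Å long (0.37). At 41% of that stretch the path is not yet at its end: the energy there lies 55.6 kcal/mol above the minimum at the product end of the path. The step comes out with a -35.0 kcal/mol reaction energy between the minima at the two ends of the path, in electronic energy at B3LYP-D3(BJ)/def2-SVP in the gas phase.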